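What sits on and next to the reacting atoms can be read off the drawing: `O=C1CC[N+:1](=[CH2:6])[N-:3]1.C[C:7]#[C:4]CO>>C[C:7]1=[C:4](CO)[N:3]2C(=O)CC[N:1]2[CH2:6]1`. As drawn, from left to right, this step is a 1,3-dipolar cycloaddition of an azomethine imine to an alkyne. The azomethine imine `O=C1CC[N+:1](=[CH2:6])[N-:3]1` is a five-membered ring with N1 and N3 side by side. N1 carries the positive charge, a ring methylene group and a double bond to the outer methylene carbon C6, which bears two hydrogens. N3 carries the negative charge and sits next to the carbonyl carbon of the ring. In the alkyne `C[C:7]#[C:4]CO`, C7 bears a methyl group and C4 a hydroxymethyl group, whose hydroxyl oxygen lies one carbon away from C4. C6-C7 forms, joining the outer methylene carbon to the methyl-bearing alkyne carbon. N3-C4 forms, joining the negatively charged nitrogen to the carbon with the hydroxymethyl group. C6-N1 drops to a single bond, and C7-C4 is a double bond in the product `C[C:7]1=[C:4](CO)[N:3]2C(=O)CC[N:1]2[CH2:6]1`. That product is free of formal charges. Its two five-membered rings share N1 and N3, and the new ring runs through N1, C6, C7, C4 and N3. The zero of every barrier is the separated molecules; every structure stays as optimised in the gas phase; a solvent model changes the energy alone; the barriers told here are electronic energies, all at B3LYP-D3(BJ)/def2-SVP. For this step a barrier of 6.1 kcal/mol in a conductor-like polarizable continuum model of acetonitrile stands beside one of 5.5 kcal/mol in the SMD (solvation model based on density) continuum model of acetonitrile: the change of model shifts the barrier by -0.6 kcal/mol. Across the 207 steps counted in this class, a median shift of -0.7 kcal/mol is found, and a span of -1.3 kcal/mol to -0.3 kcal/mol for eight of ten; this step belongs to those counted and lies within that span. If a further step of this class is in question, take 0.7 kcal/mol off its barrier in the conductor-like model of acetonitrile to estimate the one in the SMD model of acetonitrile, the margin being 0.6 kcal/mol, the span's greatest distance from the median; such a margin leaves each model's own error aside; with 0.6 kcal/mol of margin on 0.7 kcal/mol, eight cases of ten share the sign of the shift, while its size runs from -1.3 kcal/mol to -0.3 kcal/mol. Worked through for this step, 6.1 kcal/mol less 0.7 kcal/mol equals 5.4 kcal/mol, beside 5.5 kcal/mol computed in the SMD model of acetonitrile, and that leaves 0.1 kcal/mol, inside the margin; the barrier in the conductor-like model of acetonitrile, left as it is, lies 0.6 kcal/mol from the value computed in the SMD model of acetonitrile.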